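The forecaster could see two drawn structures, the list of bonds that change, and the method to be used. It could see no energy, no distance and no bond order. The reactant is `C[C:8](C)([NH2:4])[CH2:7][O:5]O` and the product is `C[C:8](C)([O:5]O)[CH2:7][NH2:4]`.

What do the drawings say? In the reactant the amino nitrogen N4 sits on C8, the carbon that also carries two methyl groups. The hydroperoxy oxygen O5 sits on the neighbouring methylene carbon C7. In the product the two groups have changed places. C7-N4 forms and C8-O5 forms, while C7-O5 breaks and C8-N4 breaks. The reacting atoms C7, C8, N4 and O5 make up a ring of four atoms at the transition state.

How high would the passage be? The forecaster reasoned that both heteroatoms would have to bridge the link between C7 and C8 at once. It reasoned that the molecule offers no pi system to spread the migrating electron pairs, and that a gas-phase molecule would get no help for a detour through separated charges. The lone pairs of nitrogen and oxygen were expected to be pushed close across the ring. The forecaster concluded that the barrier should be very high.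

Where on the path would the saddle point lie? The forecaster thought that the swap should leave the energy almost unchanged. It inferred that the transition state should then be central.

How long would the two bonds at C8 be there? The forecaster pictured both as roughly midway between made and broken. It expected the breaking C8-N4 bond to be clearly stretched beyond its normal length. It expected the forming C8-O5 contact to be of like size, and guessed it slightly the shorter because it took oxygen for the smaller atom.

Now the calculation, beginning with the geometry at C8. On the reactant side the optimised structure has a C8-N4 distance of 1.47 Å at the reactant end of the path, and the saddle point has a C8-N4 distance of 1.71 Å at the transition state. For this bond, the forecast of 2.05 Å for C8-N4 came out 0.34 Å too long.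

The other bond at C8 is the one to oxygen. The product side has a C8-O5 distance of 1.44 Å at the product end of the path, whereas the saddle point shows a C8-O5 distance of 2.43 Å at the transition state. The forecast of 1.98 Å for C8-O5 came out 0.45 Å too short.

What of the two bonds at C7? The saddle point holds a C7-N4 distance of 1.59 Å and a C7-O5 distance of 2.29 Å. The end points give the scale: a C7-N4 distance of 1.46 Å at the product end of the path, and a C7-O5 distance of 1.41 Å at the reactant end of the path.

How far has each bond come? A convention is needed for that: the bond orders are of Wiberg's kind, in the IAO basis and the charges are IAO charges, at B3LYP-D3(BJ)/def2-SVP. At C7, C7-O5 has covered 89% of the way to its product bond order at the transition state, and C7-N4 has covered 75% of the way to its product bond order. At C8, C8-N4 has covered 37% of the way to its product bond order, and C8-O5 has covered 8% of the way to its product bond order. The spread among the four appears as a synchronicity of 0.62 at the transition state. Oxygen's charge goes with its departure from C7: the calculation finds O5 with a charge of -0.23 e at the reactant end of the path and O5 with a charge of -0.63 e at the transition state.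

Is there any pause along the way? In the computed path, the path has a single stage, and along the path C7-O5 changes before C8-O5.

Where does that leave the saddle point on the path? Over all four bonds, the four forming and breaking bonds have made 52% of their change in bond order on average at the transition state. On its position, the blind forecast that the transition state would be central holds: the saddle point is central.

The energy remains. The convention is this: the level is M06-2X/def2-TZVP//B3LYP-D3(BJ)/def2-SVP in the gas phase and the energies are given in electronic energy, unless something else is named; a barrier is counted from the minimum at the reactant end of the path. Between the two minima lies a -2.3 kcal/mol reaction energy in electronic energy between the minima at the two ends of the path at M06-2X/def2-TZVP//B3LYP-D3(BJ)/def2-SVP in the gas phase. The climb to the four-membered ring comes out as a 76.5 kcal/mol barrier in electronic energy above the minimum at the reactant end of the path at M06-2X/def2-TZVP//B3LYP-D3(BJ)/def2-SVP in the gas phase. Against that figure, the blind forecast of 60.0 kcal/mol for the barrier in electronic energy above the minimum at the reactant end of the path at M06-2X/def2-TZVP//B3LYP-D3(BJ)/def2-SVP in the gas phase came out 16.5 kcal/mol too low.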